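`N#C[C:7]([CH:3]=[CH2:6])=[CH2:4].C[C:2](c1ccccc1)=[S:9]>>C[C@@:2]1(c2ccccc2)[CH2:6][CH:3]=[C:7](C#N)[CH2:4][S:9]1`

`O=C[C:7]([CH:3]=[CH2:6])=[CH2:4].C[C:2](c1ccccc1)=[S:9]>>C[C@:2]1(c2ccccc2)[CH2:6][CH:3]=[C:7](C=O)[CH2:4][S:9]1`

Taken from left to right as drawn, each of the two reactions is a hetero-Diels-Alder reaction of a diene with a thiocarbonyl compound.

Same in both reactions: the left-hand side holds a thiocarbonyl compound, with C2 double-bonded to S9 and carrying a methyl and a phenyl group, plus a diene whose chain runs C4, C7, C3, C6, with double bonds at C7-C4 and C6-C3. The right-hand side is one molecule each time, a six-membered ring of C2, C6, C3, C7, C4 and S9. Two bonds are new there, the same two in the cyano member and the formyl member: C6-C2 forms and C4-S9 forms. No bond is lost outright, but three double bonds are gone: C2-S9 drops to a single bond, C6-C3 drops to a single bond and C7-C4 drops to a single bond. C3-C7 rises to a double bond, the one double bond of the ring.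

What changes between the members is the group on C7: a cyano group in the cyano member, a formyl group in the formyl member. It sits on C7 on both sides. C7 takes part in neither new bond, but both of its chain bonds change, so the group stands right on an atom whose bonds change. C7 is also next to C4, which gets the new bond to S9. On the right-hand side, C6 and S9 each lie two bonds away from C7, and C2 lies three bonds away.

Right-hand side less left-hand side, taken between the separate, relaxed molecules of the two sides: that is either member's reaction energy; what is compared throughout is the electronic reaction energy in the gas phase; the same structures, those optimised at B3LYP-D3(BJ)/def2-SVP, are used at both levels; which member has the lower, that is the more negative, reaction energy is said only for differences above 1.0 kcal/mol.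

At B3LYP/def2-SVP, -25.2 kcal/mol is computed as the reaction energy of the cyano member, -27.7 kcal/mol as that of the formyl member: the formyl member is lower in reaction energy by 2.5 kcal/mol.

For the reaction energy at B3LYP-D3(BJ)/def2-SVP the calculation returns -36.6 kcal/mol for the cyano member and -39.1 kcal/mol for the formyl member; the difference comes to 2.5 kcal/mol, and the lower value belongs to the formyl member.

On paper, the formyl member's reaction forwards and the cyano member's backwards add up to an exchange, whose energy is the formyl member's reaction energy less the cyano member's.

Between B3LYP/def2-SVP and B3LYP-D3(BJ)/def2-SVP the shifts in reaction energy are -11.4 kcal/mol for the cyano member, -11.4 kcal/mol for the formyl member; the difference is -2.5 kcal/mol both times: unchanged to the tenth.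

Within the class (32 counted pairs from 54 reactions), 0.5 kcal/mol is the median size of a difference's change, 11.6 kcal/mol that of a reaction energy's shift; in eight pairs out of ten the change is 0.7 kcal/mol or less; of 25 pairs with a lower member at B3LYP/def2-SVP, that member is still the lower at B3LYP-D3(BJ)/def2-SVP in 23, the other one in none, and the call is too close in 2; this pair is one of the pairs counted for the class.

For a pair of the class that was not counted, estimate the difference at B3LYP-D3(BJ)/def2-SVP by the one at B3LYP/def2-SVP; eight times out of ten the two lie within 0.7 kcal/mol; of the 25 ranked pairs the ranking survives in 23; one reaction energy alone shifts by 11.6 kcal/mol in the median, at least double the 0.5 kcal/mol of a difference; the accuracy of either level is not what these counts test.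

In this pair the difference is the same to the tenth at both settings, within the rule's 0.7 kcal/mol; the ranking is the same both times: the formyl member lies lower at B3LYP/def2-SVP and at B3LYP-D3(BJ)/def2-SVP.

How often such an estimate holds was counted on some computed cases of the class; for further cases it may hold less often.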